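Student: How do I work through this step, starting from nothing but the structures?

Tutor: Begin with what the drawing shows, and take each atom in turn: `COC(=O)[N-:2]/[N+:4](C)=[N:6]/C.C[CH:7]=[CH2:9]>>COC(=O)[N:2]1[N:4](C)[N:6](C)[CH2:9][C@@H:7]1C`. Look at the chain of three nitrogens on the left. N2 carries the ester group and a formal negative charge. N4, next to it, carries a methyl group and a formal positive charge. N6, at the other end of the chain, also carries a methyl group and is drawn with a double bond to N4. Now the alkene: C7 carries a methyl group, C9 is a methylene end, and a double bond joins the two.

The step drawn here, read from left to right, is a 1,3-dipolar cycloaddition of an azimine to an alkene.

Now compare the two sides of the arrow. Two bonds form, N6-C9 and N2-C7. N6-N4 drops to a single bond, and C9-C7 drops to a single bond. The product holds a five-membered ring, made of N2, N4, N6, C9 and C7, and the drawn product has no formal charges.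

From here on, the level is B3LYP-D3(BJ)/def2-SVP in the gas phase and the energies are given in electronic energy, unless something else is named; a barrier is counted from the complex of the two partners. Likewise, charges are IAO charges and bond orders are Wiberg bond orders in the IAO basis.

Now follow the path from the reactant end, with your eye on the pairs N6 and C9, N2 and C7. In the calculation, at 25% of the stretch of the path in which the bonds change the electronic energy at B3LYP-D3(BJ)/def2-SVP in the gas phase is 11.2 kcal/mol above the complex of the two partners, with N6-C9 at 2.41 Å (bond order 0.14), N2-C7 at 2.45 Å (0.12).

Where does the transition state lie? The transition state lies at 48% of the stretch of the path in which the bonds change. How high is it? The climb comes out as a 14.9 kcal/mol barrier in electronic energy above the complex of the two partners at B3LYP-D3(BJ)/def2-SVP in the gas phase. Beside it stands an 18.6 kcal/mol barrier in electronic energy above the complex of the two partners at ωB97M-V/def2-TZVP//B3LYP-D3(BJ)/def2-SVP in the gas phase.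

How far have N6-C9 and N2-C7 come at that point, taken as a pair? The two forming bonds have made 36% of their change in bond order at the transition state, on average: by that measure (under 40% early, over 60% late) it is early; where it lies on the way, in per cent of the stretch, is another measure. Which of the two has come further? N6-C9 and N2-C7 are about equally far along at the transition state.

And over the whole path, do these two bonds change one after the other, or in concert? Along the path N6-C9 and N2-C7 change together. For each bond on its own, N6-C9 reaches half of its change at 56% of the stretch of the path in which the bonds change, and N2-C7 reaches half of its change at 59% of that stretch. The path has a single stage.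

Turn once more to N6-C9 and N2-C7. Here, at 98% of the stretch of the path in which the bonds change the electronic energy at B3LYP-D3(BJ)/def2-SVP in the gas phase is 19.3 kcal/mol below the complex of the two partners, with N6-C9 at 1.55 Å (bond order 0.95), N2-C7 at 1.62 Å (0.88). At 98% of that stretch the path is not yet at its end: the energy there lies 13.3 kcal/mol above the minimum at the product end of the path. The calculation gives a -32.6 kcal/mol reaction energy in electronic energy between the minima at the two ends of the path at B3LYP-D3(BJ)/def2-SVP in the gas phase.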